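At the reactant end of the path stand two partners, drawn here with labels on the reacting atoms: `C=C/[CH:8]=[N+:6](/C)[CH2-:1].CCO[C:2]#[CH:4]>>C=C[C@H:8]1[N:6](C)[CH2:1][C:2](OCC)=[CH:4]1`. The step drawn here, read from left to right, is a 1,3-dipolar cycloaddition of an azomethine ylide to an alkyne. In the azomethine ylide, `C=C/[CH:8]=[N+:6](/C)[CH2-:1]`, C8 carries one hydrogen, a vinyl group and a double bond to N6. N6 carries a methyl group and the formal positive charge, and C1 is a methylene end with the formal negative charge. In the alkyne, `CCO[C:2]#[CH:4]`, C2 carries the ethoxy group and a triple bond to C4, and C4 carries one hydrogen.

The product, `C=C[C@@H:8]1[CH:4]=[C:2](OCC)[CH2:1][N:6]1C`, holds a five-membered ring. Going round it, the atoms are N6, C1, C2, C4 and C8. Two bonds form, C1-C2 and C8-C4, and each joins an end of the ylide to an end of the alkyne. C8-N6 drops to a single bond. C4-C2, drawn as a triple bond in the alkyne, is a double bond in the ring. The formal charges on N6 and C1 are gone in the product. The ethoxy group stays on C2, the vinyl group on C8 and the methyl group on N6, and C8 is now a stereocentre, bonded to hydrogen, the vinyl group, N6 and C4.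

Here the level is B3LYP-D3(BJ)/def2-SVP in the gas phase, energies are told in electronic energy and a barrier is measured from the complex of the two partners, save where something else is named. Charges are IAO charges and bond orders are Wiberg bond orders in the IAO basis. The pairs to watch along the path are C8 with C4 and C1 with C2. 2% into the stretch of the path in which the bonds change, the electronic energy at B3LYP-D3(BJ)/def2-SVP in the gas phase stands at 2.4 kcal/mol above the complex of the two partners; C8-C4 is 2.91 Å long (bond order 0.05), C1-C2 is 2.65 Å long (0.08).

How high is the barrier on this path? The climb comes out as a 4.0 kcal/mol barrier above the complex of the two partners, in electronic energy at B3LYP-D3(BJ)/def2-SVP in the gas phase. Beside it stands a 5.1 kcal/mol barrier above the complex of the two partners, in electronic energy at ωB97M-V/def2-TZVP//B3LYP-D3(BJ)/def2-SVP in the gas phase.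

Where does the transition state lie? 21% of the stretch of the path in which the bonds change lies before the transition state. And how far have the forming bonds come there in bond order? At the transition state the two forming bonds stand, on average, at 17% of their change in bond order; under 40% counts as early and over 60% as late, so it is early; the per cent of the stretch measures something else, the place on the way. The path runs in one stage.

The pairs to read next are again C8 with C4 and C1 with C2. 74% into the stretch of the path in which the bonds change, the electronic energy at B3LYP-D3(BJ)/def2-SVP in the gas phase stands at 36.0 kcal/mol below the complex of the two partners; C8-C4 is 2.14 Å long (bond order 0.68), C1-C2 is 1.56 Å long (0.94). At 74% of that stretch the path is not yet at its end: the energy there lies 45.2 kcal/mol above the minimum at the product end of the path. The step as a whole has a reaction energy of -81.2 kcal/mol between the minima at the two ends of the path, in electronic energy at B3LYP-D3(BJ)/def2-SVP in the gas phase.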